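`c1ccc(C[N:1]=[N+:3]=[N-:9])cc1.COC[CH:7]=[CH2:4]`

The ring of atoms in which the bonds change has five members, N1, N3, N9, C7 and C4, and the reaction as drawn gives each of them its place: `c1ccc(C[N:1]=[N+:3]=[N-:9])cc1.COC[CH:7]=[CH2:4]>>COC[C@H:7]1[N:9]=[N:3][N:1](Cc2ccccc2)[CH2:4]1`. The step drawn here, read from left to right, is a 1,3-dipolar cycloaddition of an azide to an alkene.

On the left stands benzyl azide, `[N-:9]=[N+:3]=[N:1]Cc1ccccc1`, with its chain of three nitrogens. N1 carries the benzyl group, a methylene linking it to a phenyl ring. N3, the middle nitrogen, bears the formal plus charge, and N9, the terminal nitrogen, bears the formal minus charge. Its partner is allyl methyl ether, `[CH2:4]=[CH:7]COC`, whose carbon-carbon double bond is C4-C7. C4 is the methylene end of that alkene and has two hydrogens. C7 has one hydrogen and the methoxymethyl side chain.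

On the right stands a single molecule, `COC[C@@H:7]1[CH2:4][N:1](Cc2ccccc2)[N:3]=[N:9]1`, a ring of three nitrogens in a row and two carbons, with formal charges on none of its atoms. Two bonds form. N1-C4 forms, tying the nitrogen with the benzyl group to the methylene end of the alkene. N9-C7 forms, tying the terminal nitrogen to the carbon with the side chain. C4-C7 drops to a single bond, and N1-N3 drops to a single bond as well. The product has a stereocentre at C7, drawn as one mirror form.

In this class two molecules become one; a reaction energy here is the product side's energy less the reactant side's, taken between the separate, relaxed molecules of the two sides; the level is B3LYP-D3(BJ)/def2-SVP in the gas phase, for geometries and harmonic frequencies too; free energies are for ideal gases at 298.15 K, each species at 1 atm. This step's reaction energy: -33.4 kcal/mol in electronic energy, -14.9 kcal/mol in free energy; the correction is +18.5 kcal/mol. +15.2 kcal/mol is the entropy term by itself: two freely moving molecules have become one, which trades translation and rotation for vibration; beside the entropy term stands +3.3 kcal/mol of zero-point energy and thermal enthalpy. Class aside, over 22,021 computed steps in which two molecules become one, none larger than 28 non-hydrogen atoms, the correction has a median of +18.1 kcal/mol, and four in five lie between +16.1 kcal/mol and +19.7 kcal/mol; for a similar step of a class not counted here: add 18.1 kcal/mol to its electronic reaction energy; margin 2.0 kcal/mol. The margin is too narrow for some kinds of joining, though, whose correction is only about 15 kcal/mol. In this one class 636 steps are counted: median correction +17.5 kcal/mol, four fifths of them between +16.6 kcal/mol and +18.5 kcal/mol; this step lies at the upper end of that range. With the class known, add 17.5 kcal/mol to a further step's electronic reaction energy to get the one in free energy, with a margin of 1.0 kcal/mol, that range's farthest reach from its median; a margin here is on the correction alone, not on the reaction energy's own accuracy. Worked on this step, the rule by the count of molecules gives -15.3 kcal/mol; computed: -14.9 kcal/mol; 0.4 kcal/mol apart, inside the count's margin of 2.0 kcal/mol. Worked with the class's median, -33.4 kcal/mol plus 17.5 kcal/mol comes to -15.9 kcal/mol, 1.0 kcal/mol from the computed -14.9 kcal/mol, inside the class's margin of 1.0 kcal/mol; on this step the rule by the count of molecules is the closer of the two.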